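What barrier, what lengths of the two forming bonds and what position of the transition state along the path belong to the step `C/[CH:6]=[CH:7]/[CH:1]=[CH2:4].c1coc(C[CH:8]=[O:9])n1>>C[C@H:6]1[CH:7]=[CH:1][CH2:4][C@H:8](Cc2ncco2)[O:9]1`?

On seeing the structures the forecaster thought that the aldehyde would be a weak partner for the diene. It reasoned that the oxazolylmethyl group would stand out of conjugation with the carbonyl and would offer no activation.

The step drawn here, read from left to right, is a hetero-Diels-Alder reaction of a diene with a heterodienophile. Partner A is `[CH2:4]=[CH:1]/[CH:7]=[CH:6]/C`, which bears C1, C4, C6 and C7, and partner B is `[O:9]=[CH:8]Cc1ncco1`, which bears C8 and O9. C4 and C6 are the two ends of the diene, and C6 bears the methyl group. C8 is the carbonyl carbon, O9 is the carbonyl oxygen, and a methylene links C8 to the oxazole ring. C4-C8 and C6-O9 form, so a ring of six atoms closes through C4, C1, C7, C6, O9 and C8. C1-C7 rises to a double bond, while C4-C1 and C7-C6 drop to single bonds and C8-O9 drops to a single bond.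

The forecaster reasoned that a weak partner would make a hard climb, and it argued that bringing two molecules together would add an entropic penalty on top of the electronic barrier. The forecaster expected C4-C8 to be short at the transition state and C6-O9 to stay long. It reasoned that the carbonyl carbon would be the electrophilic centre, and it judged that the oxygen would be a poor radical-like partner. The forecaster concluded that the transition state would be central overall, since the carbon-carbon bond would run ahead of the carbon-oxygen bond and the exergonicity would be modest.

Here the level is ωB97M-V/def2-TZVP//B3LYP-D3(BJ)/def2-SVP in the gas phase, energies are told in free energy (harmonic, 1 atm) and a barrier is measured from the separated molecules, save where something else is named. Now the path itself. The path has a single stage. At its saddle point the reacting atoms form a ring of six atoms, and the shape is exo.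

The optimised structure there has C4-C8 at 2.02 Å at the transition state. The forecast of 2.05 Å for C4-C8 was 0.03 Å too long, which counts as a hit. Turning to the oxygen end, the saddle point has C6-O9 at 2.09 Å. The forecast of 2.50 Å for C6-O9 was 0.41 Å too long. For comparison, the path closes with C4-C8 at 1.53 Å at the product end of the path and C6-O9 at 1.42 Å.

Next comes the energy of the step. Between the two sides the calculation places a -9.7 kcal/mol reaction energy in free energy (harmonic, 1 atm) between the separate, relaxed molecules of the two sides at ωB97M-V/def2-TZVP//B3LYP-D3(BJ)/def2-SVP in the gas phase. Reaching the saddle point costs each partner distortion, and the electronic distortion energy of partner B at B3LYP-D3(BJ)/def2-SVP in the gas phase, 16.8 kcal/mol, is smaller than that of partner A, 25.7 kcal/mol. The partners also interact at that point, and the 25.7 kcal/mol of electronic energy to distort partner A, the 16.8 kcal/mol of electronic energy to distort partner B and the electronic interaction energy of -28.2 kcal/mol between them add up to the barrier of 14.3 kcal/mol in electronic energy above the separated molecules at B3LYP-D3(BJ)/def2-SVP in the gas phase. The step has to clear a 36.3 kcal/mol barrier in free energy (harmonic, 1 atm) above the separated molecules at ωB97M-V/def2-TZVP//B3LYP-D3(BJ)/def2-SVP in the gas phase. The blind forecast of 33.0 kcal/mol for the barrier in free energy (harmonic, 1 atm) above the separated molecules at ωB97M-V/def2-TZVP//B3LYP-D3(BJ)/def2-SVP in the gas phase was 3.3 kcal/mol too low.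

By bond order is meant the Wiberg bond order in the IAO basis, by charge the IAO charge, at B3LYP-D3(BJ)/def2-SVP. That leaves the position of the transition state. In the saddle point, the bond order of C4-C8 at the transition state, 0.49, is larger than that of C6-O9, 0.31. The same structure shows a synchronicity of 0.79 at the transition state. Inside partner A it has a C1-C7 bond order of 1.43 at the transition state, a C4-C1 bond order of 1.40 and a C7-C6 bond order of 1.44. Inside partner B the carbonyl has a C8-O9 bond order of 1.44. Measured against the two ends of the path, C4-C8 has made 50% of its change in bond order, and C6-O9 has made 32% of its change in bond order. The two forming bonds have made 41% of their change in bond order on average. The blind forecast that the transition state would be central holds: the saddle point is central.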